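`C[C:8]1=[CH:9][CH2:2][O:5][S@@:3](=O)[CH2:7]1`

The bonds that have to be made and broken, C7-S3, C2-O5, C7-C8, C9-C2, O5-S3 and C8-C9, all stand in the labelled reaction `C[C:8]1=[CH:9][CH2:2][O:5][S@@:3](=O)[CH2:7]1>>C[C:8]([CH:9]=[CH2:2])=[CH2:7].O=[S:3]=[O:5]`. As drawn, from left to right, this step is a retro-hetero-Diels-Alder loss of sulfur dioxide from a sultine to a diene. The sultine on the left is a six-membered ring whose members run S3, O5, C2, C9, C8, C7 and back to S3. Sulfur S3 is bonded to the ring oxygen O5 and to C7, carries a further oxygen by a double bond, and is drawn with a defined configuration. The ring holds one carbon-carbon double bond, C8-C9. Two bonds are cut in this step: C7-S3 breaks and C2-O5 breaks. The ring thereby opens at two places and falls into two molecules. One is sulfur dioxide, made of S3, O5 and the oxygen already doubly bonded to S3. The other is the diene, whose chain runs C7, C8, C9, C2 in that order. No bond closes between atoms that were unbonded in the sultine; the remaining four changes fall on bonds already present. C7-C8 rises to a double bond. C9-C2 rises to a double bond. C8-C9 drops to a single bond. O5-S3 rises to a double bond, and S3 then carries two doubly bonded oxygens. At the reacting atoms the sultine bears one substituent, a methyl group on C8, and this group stays on C8 in the diene. C9 carries one hydrogen. C2 and C7 are methylene groups, C2 bonded to O5 and C7 bonded to S3, and each ends as a methylene end of the diene. The two breaking bonds therefore have different neighbours: C7 stands next to the methyl-bearing C8, while C2 stands next to C9 with its hydrogen. At the saddle point the reacting atoms form a ring of six atoms, and the shape is exo. At B3LYP-D3(BJ)/def2-SVP in the gas phase: electronic energies, counted from the minimum at the reactant end of the path; a bond's progress is the share made of its change in Wiberg bond order between the path's two ends. The barrier comes to 21.6 kcal/mol, the reaction energy to +8.8 kcal/mol. The saddle point in numbers: C7-S3 2.29 Å (bond order 0.42) and C2-O5 2.00 Å (bond order 0.38). There the two breaking bonds have come 58% of their way on the mean; in its class, 63 steps computed alike, the median is 56% and eight of ten lie between 52% and 57%: this step lies at the upper edge of that span, within a point of its end. Cut in two at their median reaction energy, +7.4 kcal/mol, these steps part so: the less uphill half has its saddle points at a median of 54%, the other half at 56%: in this class the bonds have come less far at the saddle points of the less uphill steps; this step is of the more uphill half. Beside two other classes computed alike, from the most downhill on, each with its median reaction energy and the median of how far the bonds have come at its saddle points: 1,474 steps of the kind a 1,3-dipolar cycloaddition of a nitrile oxide to an alkene: -34.6 kcal/mol, 26%; 195 steps of the kind a rearrangement of an isocyanide to a nitrile: -19.3 kcal/mol, 61%; this step's own class, 63 steps: +7.4 kcal/mol, 56%. Eight of ten or more of the steps of this step's class keep within 4 points of its median; allow for as much on a next step of the class; less far the less uphill that next step is. At the more reliable ωB97M-V/def2-TZVP the median reaction energy for the 1,3-dipolar cycloaddition of a nitrile oxide to an alkene would be about -45 kcal/mol in place of -34.6 kcal/mol.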